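The forecaster reasoned from the drawing alone: `[CH2:8]=[N+:9]=[N-:5].CCC[C:3]1=[CH:2]CCC1>>CCC[C@@:3]12CCC[C@@H:2]1[N:5]=[N:9][CH2:8]2`. The step drawn here, read from left to right, is a 1,3-dipolar cycloaddition of a diazo compound to an alkene. Partner A is `[CH2:8]=[N+:9]=[N-:5]`, which bears N5, C8 and N9, and partner B is `CCC[C:3]1=[CH:2]CCC1`, which bears C2 and C3.

In the drawing, C3 is the carbon of the five-membered ring that carries the propyl chain, and C2 is its ring neighbour, with one hydrogen. Two bonds form, C8-C3 and N5-C2. C3-C2 drops to a single bond, C8-N9 drops to a single bond, and C3 ends up bonded to four carbons.

The forecaster argued that this orientation would send the carbon end of the dipole to the substituted alkene carbon and leave C2 to the nitrogen end. It judged that orientation the less comfortable one. It thought the propyl chain and the ring would hinder the approach of C8. It expected a barrier above what a diazo compound would pay with a simple terminal alkene.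

The forecaster expected both new bonds to be still long at the transition state. It thought the bond at the substituted carbon would be somewhat stretched, and that the carbon-nitrogen distance would be long too. The forecaster assumed that the two lengths would be fairly similar. The forecaster pictured both partners as largely intact, with the ring carbons only beginning to pyramidalize. It concluded that the transition state would be central.

Start with the geometry, at the carbon that bears the propyl chain. The optimised structure has C8-C3 at 2.25 Å at the transition state, on the way to C8-C3 at 1.55 Å at the product end of the path. The blind forecast of 2.30 Å for C8-C3 at the transition state was 0.05 Å too long, which counts as a hit. Now the ring neighbour. The computed path has N5-C2 at 2.29 Å, with N5-C2 at 1.49 Å at the product end of the path to come. The blind forecast of 2.42 Å for N5-C2 at the transition state was 0.13 Å too long, which counts as a hit.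

How far have the bonds come at that point? The charges are IAO charges and the bond orders are of Wiberg's kind, in the IAO basis, at B3LYP-D3(BJ)/def2-SVP. The two forming bonds carry a bond order of 0.34 for C8-C3 at the transition state and a bond order of 0.29 for N5-C2. The bonds already present among the reacting atoms stand at a bond order of 1.30 for C8-N9, a bond order of 2.27 for N9-N5 and a bond order of 1.53 for C3-C2. C8-C3 has made 35% of its change in bond order, and N5-C2 has made 30% of its change in bond order. Across the pair, the two forming bonds have made 32% of their change in bond order on average. The blind forecast that the transition state would be central does not hold: the saddle point is early. Along the whole path, along the path the bonds change in one stage.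

Which pair of frontier orbitals lies closer? The gap from the HOMO of partner B to the LUMO of partner A at B3LYP-D3(BJ)/def2-SVP, 4.9 eV, is smaller than the gap from the HOMO of partner A to the LUMO of partner B at B3LYP-D3(BJ)/def2-SVP, 6.8 eV. As for charge, partner A has given up 0.04 e of charge at the transition state, and partner B has taken up 0.04 e of charge at the transition state.

What does it cost to bend the two molecules into this shape? Unless something else is named, an energy here is an electronic energy at ωB97X-D/def2-TZVP on geometries from B3LYP-D3(BJ)/def2-SVP in the gas phase and a barrier is counted from the separated molecules. The electronic distortion energy of partner A at B3LYP-D3(BJ)/def2-SVP in the gas phase, 19.8 kcal/mol, is larger than that of partner B, 9.0 kcal/mol. The 19.8 kcal/mol of electronic energy to distort partner A, the 9.0 kcal/mol of electronic energy to distort partner B and the electronic interaction energy of -13.8 kcal/mol between them add up to the barrier of 15.0 kcal/mol in electronic energy above the separated molecules at B3LYP-D3(BJ)/def2-SVP in the gas phase.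

A continuum of solvent around the same structures is the next question. The barrier, counted from the separated molecules, moves by 0.1 kcal/mol on the way from the gas phase into the SMD (solvation model based on density) continuum model of acetonitrile, at B3LYP-D3(BJ)/def2-SVP, in electronic energy: the two values count as about the same. The barrier, counted from the separated molecules, moves by 0.2 kcal/mol on the way from the gas phase into the SMD (solvation model based on density) continuum model of toluene, at B3LYP-D3(BJ)/def2-SVP, in electronic energy: the two values count as about the same.

Over the whole step, from the two molecules to the fused ring product, the calculation comes to a -37.2 kcal/mol reaction energy at ωB97X-D/def2-TZVP//B3LYP-D3(BJ)/def2-SVP in the gas phase, in electronic energy, between the separate, relaxed molecules of the two sides.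

The height of the climb itself remains.

Level after level on the same structures (the saddle point and the minima on both sides, from B3LYP-D3(BJ)/def2-SVP), the barrier in electronic energy above the separated molecules in the gas phase reads 15.0 kcal/mol at B3LYP-D3(BJ)/def2-SVP, 13.4 kcal/mol at B3LYP-D3(BJ)/6-31G(d), 16.3 kcal/mol at M06-2X/6-31G(d), 18.1 kcal/mol at ωB97X-D/def2-SVP and 20.8 kcal/mol at ωB97X-D/def2-TZVP. The blind forecast of 19.0 kcal/mol for the barrier in electronic energy above the separated molecules at ωB97X-D/def2-TZVP//B3LYP-D3(BJ)/def2-SVP in the gas phase was 1.8 kcal/mol too low, which counts as a hit.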